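Look at what sits on the reacting atoms in `[CH3:9][OH:6].N#Cc1cccc([N:7]=[CH2:1])c1>>[CH2:9]=[O:6].N#Cc1cccc([NH:7][CH3:1])c1`: a hydroxyl group on C9 and a substituted benzene ring on N7. As drawn, from left to right, this step is an uncatalysed transfer of two hydrogens from an alcohol to an imine. Who is who on the left? The alcohol is methanol, `[CH3:9][OH:6]`: C9 carries three hydrogens, H9 among them, and O6 carries H6. The imine is `[CH2:1]=[N:7]c1cccc(C#N)c1`: C1 is a methylene end, double-bonded to N7, and the ring on N7 has a cyano group meta to that nitrogen. And on the right? You find formaldehyde, `[CH2:9]=[O:6]`, and the amine `[CH3:1][NH:7]c1cccc(C#N)c1`. Where does each hydrogen go? H9 passes from C9 to C1: H9-C9 breaks and H9-C1 forms. H6 passes from O6 to N7: O6-H6 breaks and H6-N7 forms. What happens between the heavy atoms? C9-O6 rises to a double bond, and C1-N7 drops to a single bond. What do you see at these atoms on the product side? C9 bears two hydrogens, and O6 has no hydrogen left. C1 is a methyl carbon on N7, and N7 bears the ring, C1 and the former H6. One set of geometries, optimised at B3LYP-D3(BJ)/def2-SVP, serves both levels; all energies are electronic energies in the gas phase; each reaction energy is taken between the separate, relaxed molecules of the two sides. From M06-2X/def2-TZVP to ωB97M-V/def2-TZVP this step's reaction energy goes from -6.4 kcal/mol to -7.2 kcal/mol: the reaction energy shifts by -0.8 kcal/mol. Within the class, over 168 counted steps, the same change of level shifts the reaction energy by -1.2 kcal/mol in the median, by -1.6 kcal/mol to -0.9 kcal/mol in eight of ten; this step, one of those counted, lies over that span. As to a further step of the class, take 1.2 kcal/mol off the value at M06-2X/def2-TZVP, and the result estimates its reaction energy at ωB97M-V/def2-TZVP, usually to within 0.4 kcal/mol, as far as that span reaches from the median; the margin tells how well the one level can stand in for the other in this class, not how accurate either is. On this step: -6.4 kcal/mol less 1.2 kcal/mol gives -7.6 kcal/mol; the calculation at ωB97M-V/def2-TZVP has -7.2 kcal/mol, 0.4 kcal/mol away, inside the margin; a step beyond the span's end nearer the median can still lie inside the margin, which is the span's longer side.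

How often such an estimate holds was counted on some computed cases of the class; for further cases it may hold less often.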